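What the forecaster had in hand was a pair of drawn structures, the bonds that change between them, the level and the medium. It had no geometry of the saddle point, no energy and no bond order. The reactant is `C/[CH:9]=[C:4](\C)C[NH:6][C:7](=O)O`, in which the nitrogen N6 carries the carboxyl carbon C7 and is joined through a methylene group to C4, one carbon of a double bond whose other carbon is C9. The product is `C[CH:9]([C:7](=O)O)[C:4]1(C)C[NH:6]1`. Read off the drawings, N6-C7 breaks, C7-C9 forms and N6-C4 forms, so the carboxyl group moves from nitrogen to carbon while a three-membered ring of N6, C4 and the methylene carbon closes. The double bond C4-C9 drops to a single bond. At the transition state the reacting atoms N6, C7, C9 and C4 form a ring of four atoms.

The forecaster reasoned that a group shifting in this way, in one act with the closure of a small ring, should meet a very high barrier. It argued that the bond from nitrogen to the carboxyl carbon should be costly to break, since the nitrogen lone pair was thought to strengthen it. It reasoned further that the pi bond would be given up as well, and that the two new single bonds would repay only part of that cost. The methyl groups, in the forecaster's view, would give the migrating carbon no electronic help. The forecaster concluded that the step should cost energy overall, and that the saddle point should therefore lie toward the product side. There the forecaster pictured the new carbon-carbon contact as still distant from a normal single bond, and it expected the old bond to nitrogen to be clearly stretched.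

The geometry comes before the energy. For the migrating carbon and its new partner, the optimised saddle point has C7-C9 at 1.80 Å at the transition state, against C7-C9 at 1.52 Å at the product end of the path. The blind forecast of 2.15 Å for C7-C9 at the transition state was 0.35 Å too long. The bond that the carboxyl carbon gives up starts with N6-C7 at 1.36 Å at the reactant end of the path, and the saddle point shows N6-C7 at 1.55 Å at the transition state. On this second distance, the forecast of 2.05 Å for N6-C7 was 0.50 Å too long. The ring-closing contact completes the set of three: the structure has N6-C4 at 1.84 Å, and N6-C7 at the transition state, 1.55 Å, is shorter than N6-C4, 1.84 Å. The structure is characterised by a single imaginary frequency of 652i cm-1.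

How high does this saddle point lie? A convention is needed to say so: barriers are counted from the minimum at the reactant end of the path; unless something else is named they are given in electronic energy, in the gas phase, at ωB97M-V/def2-TZVP//B3LYP-D3(BJ)/def2-SVP. The climb comes out as a barrier of 73.8 kcal/mol in electronic energy above the minimum at the reactant end of the path at ωB97M-V/def2-TZVP//B3LYP-D3(BJ)/def2-SVP in the gas phase. The blind forecast of 62.0 kcal/mol for the barrier in electronic energy above the minimum at the reactant end of the path at ωB97M-V/def2-TZVP//B3LYP-D3(BJ)/def2-SVP in the gas phase was 11.8 kcal/mol too low.

There remains the question of where along the path the saddle point stands, which is a matter of bond orders. Here the charges are IAO charges and the bond orders are of Wiberg's kind, in the IAO basis, at B3LYP-D3(BJ)/def2-SVP. Bond by bond, C7-C9 has made 63% of its change in bond order at the transition state, and N6-C4 has made 48% of its change in bond order. For the breaking bond, N6-C7 has made 34% of its change in bond order. Over the whole set, the three forming and breaking bonds have made 48% of their change in bond order on average, and the analysis assigns a synchronicity of 0.84 at the transition state. As to the position, the blind forecast that the transition state would be late does not hold: the saddle point is central.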